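Which bonds have to be broken and made in `CC(=O)[C:10]1=[CH:5][C@H:2]2[C:7](=O)[O:1][C@:9]1(C(F)(F)F)[CH:4]=[CH:8]2>>O=[C:7]=[O:1].CC(=O)[c:10]1[c:9](C(F)(F)F)[cH:4][cH:8][cH:2][cH:5]1`, and what stands on each side of the arrow?

The step drawn here, read from left to right, is a retro-Diels-Alder loss of carbon dioxide from the bicyclic adduct of a 2-pyrone and an alkyne.

Two bonds break, C2-C7 and C9-O1. No pair of atoms that is unbonded in the adduct is bonded in the products; the new bonding lies between atoms that are already neighbours. O1-C7 rises to a double bond, and C2-C8, C2-C5, C4-C9 and C9-C10 gain double-bond character. C8-C4 and C5-C10, drawn double in the adduct, stand as bonds of the benzene ring on the product side.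

The left side is one molecule, `CC(=O)[C:10]1=[CH:5][C@@H:2]2[CH:8]=[CH:4][C@@:9]1(C(F)(F)F)[O:1][C:7]2=O`. Its bridgehead carbons are C2 and C9, joined by three bridges of two atoms each. One bridge is C5 and C10, with a carbon-carbon double bond between them, and a second is C8 and C4, also double-bonded. The third is the cyclic ester unit, with the carbonyl carbon C7 on C2 and the ring oxygen O1 on C9.

The right side is two molecules. In `O=[C:7]=[O:1]`, the carbon is C7, one oxygen is O1, and the other oxygen is the former carbonyl oxygen of the ester. The second product, `CC(=O)[c:10]1[cH:5][cH:2][cH:8][cH:4][c:9]1C(F)(F)F`, is a ketone whose benzene ring runs C10, C9, C4, C8, C2, C5.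

At the reacting atoms of the adduct, C9 carries the trifluoromethyl group and C10, its neighbour, carries the acetyl group. C2, C5, C4 and C8 each carry one hydrogen.

By reaction energy is meant the difference between the separate, relaxed molecules of the two sides; both levels are run on one set of geometries, from B3LYP-D3(BJ)/def2-SVP; the comparison is of electronic energies in the gas phase.

This step's reaction energy is -53.4 kcal/mol at B3LYP/def2-SVP and -47.5 kcal/mol at B3LYP-D3(BJ)/def2-SVP; the shift is +5.9 kcal/mol.

Within the class, over 367 counted steps, the median shift is +5.7 kcal/mol and eight of ten fall between +5.4 kcal/mol and +6.4 kcal/mol; among those counted, this step lies inside that span.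

On a further step of the class, the class's rule gives its reaction energy at B3LYP-D3(BJ)/def2-SVP as the one at B3LYP/def2-SVP plus 5.7 kcal/mol, usually to within 0.7 kcal/mol, as far as that span reaches from the median; it is the shift's spread that the margin measures: how near either level comes to the true value is another matter.

Worked on this step, -53.4 kcal/mol plus 5.7 kcal/mol makes -47.7 kcal/mol; the value computed at B3LYP-D3(BJ)/def2-SVP is -47.5 kcal/mol; 0.2 kcal/mol apart, inside the margin.

How often such an estimate holds was counted on some computed cases of the class; for further cases it may hold less often.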